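`N#CC[N:7]=[N+:8]=[N-:6].C[C:3](C1CC1)=[CH2:4]`

Start with the ring. At the saddle point the reacting atoms C3, C4, N6, N8 and N7 form a ring of five atoms. I want to see where that comes from.

One partner is the azide `N#CC[N:7]=[N+:8]=[N-:6]`. N7 carries the cyanomethyl group. N8 sits in the middle with the positive formal charge. N6 is the terminal nitrogen with the negative formal charge.

The other partner is the alkene `C[C:3](C1CC1)=[CH2:4]`. C3 bears a methyl group and a cyclopropyl group. C4 is the plain methylene end.

Now I pair the ends. N7-C3 forms. N6-C4 forms. That is two new bonds, and the product is `C[C@:3]1(C2CC2)[N:7](CC#N)[N:8]=[N:6][CH2:4]1`. As drawn, C3-C4 drops to a single bond. N7-N8 drops to a single bond as well. C3 is now a stereocentre with four different neighbours. The whole step reads `N#CC[N:7]=[N+:8]=[N-:6].C[C:3](C1CC1)=[CH2:4]>>C[C@:3]1(C2CC2)[N:7](CC#N)[N:8]=[N:6][CH2:4]1`.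

The structures are settled. Now the energy. How high is the saddle point above the two separate partners? And how does that number depend on the level named with it? I need a convention before I quote anything: the level is B3LYP-D3(BJ)/def2-SVP in the gas phase and the energies are given in electronic energy, unless something else is named; a barrier is counted from the separated molecules.

All geometries, saddle point and minima alike, were optimised at that level. Every other level is a single point on them.

I begin at the geometry's own level, where I get a barrier in electronic energy above the separated molecules at B3LYP-D3(BJ)/def2-SVP in the gas phase that comes to 10.2 kcal/mol. The product side gives a reaction energy of -30.8 kcal/mol in electronic energy between the separate, relaxed molecules of the two sides at B3LYP-D3(BJ)/def2-SVP in the gas phase.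

Next, the same name without the dispersion term. What is the barrier now? I find a barrier in electronic energy above the separated molecules at B3LYP/def2-SVP//B3LYP-D3(BJ)/def2-SVP in the gas phase that comes to 19.0 kcal/mol. As for the shift, set against B3LYP-D3(BJ)/def2-SVP, B3LYP/def2-SVP//B3LYP-D3(BJ)/def2-SVP raises the barrier, counted from the separated molecules, by 8.8 kcal/mol, both in electronic energy in the gas phase.

Then another basis set. The calculation has a barrier in electronic energy above the separated molecules at B3LYP/6-31G(d)//B3LYP-D3(BJ)/def2-SVP in the gas phase that comes to 17.6 kcal/mol. Set against B3LYP-D3(BJ)/def2-SVP, B3LYP/6-31G(d)//B3LYP-D3(BJ)/def2-SVP raises the barrier, counted from the separated molecules, by 7.3 kcal/mol, both in electronic energy in the gas phase.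

Next name on my list. Here comes a barrier in electronic energy above the separated molecules at PBE0-D3(BJ)/def2-SVP//B3LYP-D3(BJ)/def2-SVP in the gas phase that comes to 10.7 kcal/mol. Set against B3LYP-D3(BJ)/def2-SVP, PBE0-D3(BJ)/def2-SVP//B3LYP-D3(BJ)/def2-SVP moves the barrier, counted from the separated molecules, by 0.4 kcal/mol, which counts as about the same, both in electronic energy in the gas phase.

One level remains. It yields a barrier in electronic energy above the separated molecules at M06-2X/6-311+G(d,p)//B3LYP-D3(BJ)/def2-SVP in the gas phase that comes to 16.1 kcal/mol. Set against B3LYP-D3(BJ)/def2-SVP, M06-2X/6-311+G(d,p)//B3LYP-D3(BJ)/def2-SVP raises the barrier, counted from the separated molecules, by 5.9 kcal/mol, both in electronic energy in the gas phase.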